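Let us begin with what sits around the reacting atoms. On the left of the board we draw `Clc1cccc([N:8]=[N+:7]=[N-:4])c1`, and on the right `N#CC[CH:5]=[CH2:2]`. In the azide, N8 carries the chlorinated benzene ring, with the chlorine meta to that nitrogen. N7 stands in the middle of the chain and bears the formal positive charge, and N4 is the bare terminal nitrogen with the formal negative charge. In the alkene, C5 carries the cyanomethyl group and C2 is a bare methylene end. The cyano group stands one methylene away from the double bond.

Each outer nitrogen of the azide can meet either alkene carbon, so we have a fork. One path is drawn as `Clc1cccc([N:8]=[N+:7]=[N-:4])c1.N#CC[CH:5]=[CH2:2]>>N#CC[C@@H:5]1[N:4]=[N:7][N:8](c2cccc(Cl)c2)[CH2:2]1`: N8-C2 forms and N4-C5 forms, and the substituted carbon ends up on the terminal nitrogen. The other path is drawn as `Clc1cccc([N:8]=[N+:7]=[N-:4])c1.N#CC[CH:5]=[CH2:2]>>N#CC[C@@H:5]1[N:8](c2cccc(Cl)c2)[N:7]=[N:4][CH2:2]1`: N8-C5 forms and N4-C2 forms, and the substituted carbon ends up on the nitrogen bearing the ring. In each case C2-C5 drops to a single bond, N8-N7 drops to a single bond, and the new ring holds five atoms, three nitrogens and two carbons.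

What should we look for before any number comes in? The forecaster reasoned that the cyano group would act only inductively through the methylene. It reasoned that the alkene would behave much like an alkyl-substituted terminal olefin. The forecaster expected the main frontier interaction to run from the filled orbital of the alkene into the empty orbital of the azide. It thought that the filled orbital would have its largest lobe at C2 and that the empty orbital would be concentrated at N4. The forecaster reasoned that matching these large lobes would join C2 to N4 and would put C5 on N8. The forecaster thought that the pull of the cyano group would shrink this preference and would leave it in place. The forecaster expected that the path joining C5 to N8 would have the lower barrier.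

Unless something else is named, an energy here is an electronic energy at ωB97M-V/def2-TZVP on geometries from B3LYP-D3(BJ)/def2-SVP in the gas phase and a barrier is counted from the separated molecules. The blind forecast that the substituted carbon at substituted nitrogen path would have the lower barrier does not hold: the barrier in electronic energy above the separated molecules at ωB97M-V/def2-TZVP//B3LYP-D3(BJ)/def2-SVP in the gas phase on the substituted carbon at substituted nitrogen path, 18.1 kcal/mol, and that on the substituted carbon at terminal nitrogen path, 18.3 kcal/mol, are about the same.

Setting the two barriers side by side, the barrier in electronic energy above the separated molecules at ωB97M-V/def2-TZVP//B3LYP-D3(BJ)/def2-SVP in the gas phase of the substituted carbon at terminal nitrogen path and that of the substituted carbon at substituted nitrogen path lie 0.2 kcal/mol apart, which counts as about the same. The substituted carbon at substituted nitrogen path and the substituted carbon at terminal nitrogen path lie too close to name a winner.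

What do the two transition states look like, then? In each, the reacting atoms form a ring of five atoms. We fix our vocabulary at this point: the bond orders are of Wiberg's kind, in the IAO basis and the charges are IAO charges, at B3LYP-D3(BJ)/def2-SVP. Where along its path does each structure stand? The transition state is early in both paths. On the path that joins C5 to N4, on average the two forming bonds stand at 36% of their change in bond order at the transition state of the substituted carbon at terminal nitrogen path. On the path that joins C5 to N8, on average the two forming bonds stand at 37% of their change in bond order at the transition state of the substituted carbon at substituted nitrogen path. How evenly do the two forming bonds share that change? The synchronicity at the transition state of the substituted carbon at substituted nitrogen path, 0.89, is smaller than that at the transition state of the substituted carbon at terminal nitrogen path, 0.97.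

Now we go round the atoms that are taking up new partners, beginning with the nitrogen bearing the ring: the charge on N8 at the transition state of the substituted carbon at substituted nitrogen path, -0.20 e, is more negative than that at the transition state of the substituted carbon at terminal nitrogen path, -0.17 e. At the terminal end of the azide, the charge on N4 at the transition state of the substituted carbon at terminal nitrogen path, -0.16 e, is more negative than that at the transition state of the substituted carbon at substituted nitrogen path, -0.13 e. Over on the alkene, the path joining C5 to N4 carries a charge of -0.25 e on C2 at the transition state of the substituted carbon at terminal nitrogen path and a charge of -0.14 e on C5. The path joining C5 to N8 carries a charge of -0.29 e on C2 at the transition state of the substituted carbon at substituted nitrogen path and a charge of -0.09 e on C5.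

Then we run each path on to its product, `N#CC[C@H:5]1[CH2:2][N:8](c2cccc(Cl)c2)[N:7]=[N:4]1` on the one hand and `N#CC[C@H:5]1[CH2:2][N:4]=[N:7][N:8]1c1cccc(Cl)c1` on the other. Each ring keeps the cyanomethyl group on C5 and has a double bond drawn between N4 and N7. For the whole step, the reaction energy in electronic energy between the separate, relaxed molecules of the two sides at ωB97M-V/def2-TZVP//B3LYP-D3(BJ)/def2-SVP in the gas phase on the substituted carbon at substituted nitrogen path, -30.8 kcal/mol, and that on the substituted carbon at terminal nitrogen path, -31.4 kcal/mol, are about the same. A final view of the two barriers comes from the geometry calculations themselves: the barrier in electronic energy above the separated molecules at B3LYP-D3(BJ)/def2-SVP in the gas phase on the substituted carbon at substituted nitrogen path, 11.8 kcal/mol, and that on the substituted carbon at terminal nitrogen path, 12.2 kcal/mol, are about the same.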